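In `c1ccc([C:8](c2ccccn2)=[CH:5][CH2:4][N:6]=[N+:9]=[N-:3])nc1>>c1ccc([C:8](c2ccccn2)([N:3]=[N+:9]=[N-:6])[CH:5]=[CH2:4])nc1`, two pyridine rings sit on C8, each joined through the ring carbon next to its ring nitrogen. C8 bears no hydrogen and carries a double bond to C5, a carbon with one hydrogen. C5 is joined by a single bond to C4, a methylene carbon, and C4 holds an azide group through N6. That azide is a chain of three nitrogens, N6, N9 and N3, with double bonds drawn along it. N6 carries no formal charge, N9 in the middle carries a formal positive charge, and N3 at the free end carries a formal negative charge. The step drawn here, read from left to right, is a [3,3]-sigmatropic shift of an allylic azide (Winstein rearrangement). The reacting stretch runs N3, N9, N6, C4, C5, C8, with N3 and C8 at its two ends. N3-C8 forms, joining the free end of the azide to the carbon that bears the pyridine rings. N6-C4 breaks, parting the azide from the methylene carbon. In the same step C5-C8 drops to a single bond and C4-C5 rises to a double bond. What is new in the product is a quaternary carbon: C8 now bears both pyridine rings, the azide through N3, and a vinyl group made up of C5 and C4. The free end of the azide is now N6, which carries the formal negative charge. Counted from the reactant at its lowest located minimum: electronic energies, gas phase, geometries from B3LYP-D3(BJ)/def2-SVP throughout. From B3LYP-D3(BJ)/def2-SVP to ωB97M-V/def2-TZVP this step's barrier goes from 26.9 kcal/mol to 29.7 kcal/mol: by +2.8 kcal/mol. The class's own record, 141 steps computed alike: a median move of +2.3 kcal/mol, eight of ten from +1.5 kcal/mol to +3.1 kcal/mol: this step lies inside that span. Take the barrier at B3LYP-D3(BJ)/def2-SVP of a next step computed alike and add the median of its class; the barrier at ωB97M-V/def2-TZVP should lie within 0.8 kcal/mol of that: in the class itself that held for eight of ten or more of the steps. By themselves this step's two barriers differ by 2.8 kcal/mol; adding the median gives 29.2 kcal/mol and leaves 0.5 kcal/mol: within the allowance. This step is itself among the 141 steps counted.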